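`CC(=O)[C:1](C)=[N+:4]=[N-:3].C[C:6]#[C:9]C1OCCO1`

Let us read the board from the left. C1 carries a methyl group and an acetyl group, and it is joined to N4, which is joined in turn to N3, the end of the chain. N4 bears the formal positive charge and N3 the formal negative charge. In the other molecule, C6 and C9 are the two carbons of the triple bond. C6 carries a methyl group. C9 carries a five-membered dioxolane ring, attached through the ring carbon that stands between the two oxygens. We write the whole step as `CC(=O)[C:1](C)=[N+:4]=[N-:3].C[C:6]#[C:9]C1OCCO1>>CC(=O)[C@@:1]1(C)[N:4]=[N:3][C:6](C)=[C:9]1C1OCCO1`.

As drawn, from left to right, this step is a 1,3-dipolar cycloaddition of a diazo compound to an alkyne.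

Now we count what the drawing demands of us. Two bonds form, C1-C9 and N3-C6. With them a five-membered ring closes, running through C1, N4, N3, C6 and C9. C1-N4 is drawn double on the left and single on the right. C9-C6 is drawn triple on the left and double on the right. C1 therefore ends up with four single bonds: to its methyl group, to the acetyl carbon, to N4 and to C9. The formal charges on N3 and N4 are gone from the drawing. The acetyl group and the dioxolane ring keep all their drawn bonds.

We want to follow this with energies and bond orders, so we agree on our terms. Unless something else is named, barriers are counted from the complex of the two partners and given in electronic energy, in the gas phase, at B3LYP-D3(BJ)/def2-SVP. Charges are IAO charges and bond orders are Wiberg bond orders in the IAO basis.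

The atoms to watch are C1 and C9 on one side of the ring, and N3 and C6 on the other. 25% into the stretch of the path in which the bonds change, the electronic energy at B3LYP-D3(BJ)/def2-SVP in the gas phase stands at 19.7 kcal/mol above the complex of the two partners; C1-C9 is 2.39 Å long (bond order 0.18), N3-C6 is 2.32 Å long (0.19).

Where does the transition state lie? 35% of the stretch of the path in which the bonds change lies before the transition state.

How high does it stand? The calculation finds a barrier that comes to 20.7 kcal/mol in electronic energy above the complex of the two partners at B3LYP-D3(BJ)/def2-SVP in the gas phase. Beside it stands a barrier that comes to 22.2 kcal/mol in electronic energy above the complex of the two partners at ωB97M-V/def2-TZVP//B3LYP-D3(BJ)/def2-SVP in the gas phase.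

How far have the bond changes come at that saddle point? Judged by how far the bond changes have come at the transition state, 27% on average (under 40% early, over 60% late), the transition state is early; the per cent of the stretch says where it lies on the way, which is another measure. The path has a single stage.

Where do C1-C9 and N3-C6 stand near the end of the stretch? 98% into the stretch of the path in which the bonds change, the electronic energy at B3LYP-D3(BJ)/def2-SVP in the gas phase stands at 26.7 kcal/mol below the complex of the two partners; C1-C9 is 1.61 Å long (bond order 0.93), N3-C6 is 1.53 Å long (1.01). From the point at 98% of that stretch the energy has 13.6 kcal/mol yet to fall to the minimum at the product end of the path. For the whole path we have a reaction energy that comes to -40.3 kcal/mol in electronic energy between the minima at the two ends of the path at B3LYP-D3(BJ)/def2-SVP in the gas phase.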